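The forecaster had the two drawn structures, the list of bonds that change, the method and the medium. It had no energy, no geometry and no bond order from the calculation. The starting material is `[H]/N=C(O)/C=C(\C)N` and the product is `CC(N)(O)C=C=N`; with labels on the reacting atoms the step is written `[H]/N=[C:5]([OH:1])/[CH:9]=[C:3](\C)N>>C[C:3](N)([OH:1])[CH:9]=[C:5]=N`.

What the drawings say is plain enough. The hydroxyl oxygen O1 sits on C5, the carbon that also carries the imine nitrogen. C9 is the carbon in the middle, and C3 carries the methyl and the amino group. In the product the hydroxyl group stands on C3 and the imine end has become a cumulated unit. So C5-O1 breaks and C3-O1 forms. In the drawings C3-C9 drops to a single bond. C5-C9 rises to a double bond. The reacting atoms O1, C5, C9 and C3 make up a ring of four atoms at the transition state.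

From the structures one would expect the oxygen to bridge C3 and C5, with both carbon-oxygen contacts stretched and partly bonded. The forecaster reasoned that a shift of a hydroxyl group across three carbons through a four-membered ring is electronically disfavoured, so the barrier should be very large. It reasoned further that the conjugation between the amino group and the imine through the double bond would be given up on the way. The forecaster thought that lone-pair donation from the amino group on C3 could ease the bond making there, but it judged that this help should fall short of offsetting the cost. The forecaster held that the product should be the poorer of the two structures in energy, so the transition state was expected to be late. On the same grounds the new contact to C3 was expected to be somewhat shorter than the departing contact to C5.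

Now to the geometry at the saddle point. The calculation gives lengths of 1.93 Å for C3-O1 and 1.81 Å for C5-O1 at the transition state. The guess that the new contact to C3 would be the shorter of the two does not hold. For scale, the calculation has C5-O1 measuring 1.38 Å at the reactant end of the path, and it has C3-O1 measuring 1.43 Å at the product end of the path.

How far have the bonds gone at that point? A word on definitions is needed here: charges are IAO charges and bond orders are Wiberg bond orders in the IAO basis, at B3LYP-D3(BJ)/def2-SVP. The oxygen is held on its two sides with a bond order of 0.40 for C3-O1 at the transition state and a bond order of 0.47 for C5-O1. The carbon chain underneath shows a bond order of 1.08 for C3-C9 and a bond order of 1.47 for C5-C9. By the calculation, on average the two forming and breaking bonds stand at 48% of their change in bond order, and along the path the bonds change in one stage.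

The charges tell how the oxygen travels. At the start the calculation finds O1 with a charge of -0.49 e at the reactant end of the path and C3 with a charge of 0.15 e. At the top it finds O1 with a charge of -0.59 e at the transition state and C3 with a charge of 0.32 e.

How high is the climb? For the energies, barriers are counted from the minimum at the reactant end of the path; unless something else is named they are given in electronic energy, in the gas phase, at ωB97M-V/def2-TZVP//B3LYP-D3(BJ)/def2-SVP. The calculation gives a barrier of 57.9 kcal/mol in electronic energy above the minimum at the reactant end of the path at ωB97M-V/def2-TZVP//B3LYP-D3(BJ)/def2-SVP in the gas phase. Across the whole step it gives a reaction energy of 18.5 kcal/mol in electronic energy between the minima at the two ends of the path at ωB97M-V/def2-TZVP//B3LYP-D3(BJ)/def2-SVP in the gas phase.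

The verdicts go item by item. On the height: the blind forecast of 55.0 kcal/mol for the barrier in electronic energy above the minimum at the reactant end of the path at ωB97M-V/def2-TZVP//B3LYP-D3(BJ)/def2-SVP in the gas phase came out 2.9 kcal/mol too low. On the new contact: the blind forecast of 1.90 Å for C3-O1 at the transition state came out 0.03 Å too short, which counts as a hit. On the departing contact: the forecast of 1.96 Å for C5-O1 came out 0.15 Å too long, which counts as a hit. On the place of the saddle point along the path: the blind forecast that the transition state would be late does not hold: this is a central transition state.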